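`CC[C:4]1=[CH:9][CH:5]=[CH:3]C1.FC(F)C[CH:8]=[O:7]`

The ring in which the bonds change has six atoms at the saddle point, C4, C9, C5, C3, O7 and C8, and the labels belong to the reaction as drawn: `CC[C:4]1=[CH:9][CH:5]=[CH:3]C1.FC(F)C[CH:8]=[O:7]>>CC[C@@:4]12C[C@@H:3]([CH:5]=[CH:9]1)[O:7][C@H:8]2CC(F)F`. The five-membered carbon ring of `CC[C:4]1=[CH:9][CH:5]=[CH:3]C1` carries an ethyl group on C4 and holds its double bonds at C4-C9 and C5-C3, and a methylene group links C3 to C4 on the other side. The partner `[O:7]=[CH:8]CC(F)F` is an aldehyde: C8 is double-bonded to O7 and bears a difluoroethyl group. Reading across to `CC[C@:4]12[CH:9]=[CH:5][C@H:3](C1)[O:7][C@H:8]2CC(F)F`, two new bonds appear, C4-C8 and C3-O7. C8-O7 drops to a single bond. C4-C9 and C5-C3 each drop to a single bond, and C9-C5 rises to a double bond. As drawn, from left to right, this step is a hetero-Diels-Alder reaction of a diene with a heterodienophile.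

The structures alone give no energy. The saddle point and the minima on both sides were optimised at B3LYP-D3(BJ)/def2-SVP, the geometry's own level, and the saddle point found there is endo. Every other level named here is a single point on those structures. How high does the saddle point stand above the separated molecules? What reaction energy belongs to the step? And how far do those two numbers differ when the level changes while the structures stay as they are?

Throughout, energies are given in electronic energy at B3LYP-D3(BJ)/def2-SVP in the gas phase and a barrier is counted from the separated molecules, unless something else is named. The saddle point carries a barrier of 14.5 kcal/mol at B3LYP-D3(BJ)/def2-SVP in the gas phase, in electronic energy, above the separated molecules. The step as a whole comes with a -11.4 kcal/mol reaction energy at B3LYP-D3(BJ)/def2-SVP in the gas phase, in electronic energy, between the separate, relaxed molecules of the two sides.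

What does a change of basis set alone do for this saddle point? Next in line is B3LYP-D3(BJ)/def2-TZVP. This single point yields a barrier of 19.5 kcal/mol at B3LYP-D3(BJ)/def2-TZVP//B3LYP-D3(BJ)/def2-SVP in the gas phase, in electronic energy, above the separated molecules. For the two sides of the step it yields a -5.2 kcal/mol reaction energy at B3LYP-D3(BJ)/def2-TZVP//B3LYP-D3(BJ)/def2-SVP in the gas phase, in electronic energy, between the separate, relaxed molecules of the two sides. In electronic energy in the gas phase, the change from B3LYP-D3(BJ)/def2-SVP to B3LYP-D3(BJ)/def2-TZVP//B3LYP-D3(BJ)/def2-SVP raises the barrier, counted from the separated molecules, by 5.0 kcal/mol.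

And what of another functional on that same basis set? Here the level is PBE0-D3(BJ)/def2-TZVP. The saddle point now stands at a barrier of 15.9 kcal/mol at PBE0-D3(BJ)/def2-TZVP//B3LYP-D3(BJ)/def2-SVP in the gas phase, in electronic energy, above the separated molecules. The two sides are separated by a -14.9 kcal/mol reaction energy at PBE0-D3(BJ)/def2-TZVP//B3LYP-D3(BJ)/def2-SVP in the gas phase, in electronic energy, between the separate, relaxed molecules of the two sides. In electronic energy in the gas phase, the change from B3LYP-D3(BJ)/def2-SVP to PBE0-D3(BJ)/def2-TZVP//B3LYP-D3(BJ)/def2-SVP raises the barrier, counted from the separated molecules, by 1.4 kcal/mol.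

The remaining level, ωB97X-D/def2-SVP, pairs a third functional with the basis set of the optimisation. For the saddle point it yields a barrier of 16.9 kcal/mol at ωB97X-D/def2-SVP//B3LYP-D3(BJ)/def2-SVP in the gas phase, in electronic energy, above the separated molecules. The two sides of the step come out with a -16.6 kcal/mol reaction energy at ωB97X-D/def2-SVP//B3LYP-D3(BJ)/def2-SVP in the gas phase, in electronic energy, between the separate, relaxed molecules of the two sides. In electronic energy in the gas phase, the change from B3LYP-D3(BJ)/def2-SVP to ωB97X-D/def2-SVP//B3LYP-D3(BJ)/def2-SVP raises the barrier, counted from the separated molecules, by 2.4 kcal/mol.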